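The bonds to be made and broken are read from the reaction as drawn: `C[c:2]1[cH:4][cH:5]c(=O)o[cH:7]1.FC(F)[C:1]#[CH:3]>>C[C:2]1=[CH:4][C@@H:5]2C(=O)O[C@H:7]1[C:1](C(F)F)=[CH:3]2`. Two bonds form, C5-C3 and C7-C1, and each joins a carbon of the ring to a carbon of the alkyne. No bond between labelled atoms breaks; the remaining changes are changes of bond order. The step drawn here, read from left to right, is a Diels-Alder reaction of a 2-pyrone with an alkyne.

The ring partner is a six-membered lactone of five carbons and one oxygen. C5 and C7, the two ring atoms that take up new bonds, each carry one hydrogen. C5 is bonded to the carbonyl carbon of the lactone, and C7 to the ring oxygen. Between them lie C4, which carries a hydrogen, and C2, which carries the methyl group and is bonded to C7. The alkyne partner has a terminal carbon, C3, with one hydrogen, and an inner carbon, C1, which bears the difluoromethyl group.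

The new bonds pair these ends in one particular way. C3, the carbon with the hydrogen, goes to C5, next to the carbonyl carbon. C1, the carbon with the difluoromethyl group, goes to C7, next to the ring oxygen and to the methyl-bearing C2. Inside the ring, C4-C2 rises to a double bond, while C5-C4 and C2-C7 each drop to a single bond. The triple bond C3-C1 drops to a double bond.

The product is a bicyclic lactone in which C5 and C7 are the bridgeheads, each with four single bonds. Three bridges of two atoms link them: C4 and C2, joined by a double bond; C3 and C1, joined by a double bond; and the carbonyl carbon with the ring oxygen, which remain an ester group. The methyl group and the difluoromethyl group both end up on alkene carbons bonded to C7.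

A bond's progress is the share made of its change in Wiberg bond order from end to end of the path; the energies, electronic, in the gas phase, at B3LYP-D3(BJ)/def2-SVP, count from the complex of the two partners. This step's barrier is 23.6 kcal/mol and its reaction energy -35.4 kcal/mol. The saddle point in numbers: C5-C3 2.28 Å (bond order 0.31) and C7-C1 2.23 Å (bond order 0.31). There the two forming bonds have come 31% of their way on the mean; in its class, 157 steps computed alike, the median is 33% and eight of ten lie between 31% and 35%: this step lies at the lower edge of that span, within a point of its end. Halved at the median of their reaction energies, -31.9 kcal/mol, these steps show a median of 32% at the saddle points of the more downhill half and of 34% in the other half: in this class the bonds have come less far at the saddle points of the more downhill steps; this step is of the more downhill half. Taken class by class, 154 classes computed alike: the classes' saddle points lie at a median of 26% in the third with the most downhill median reaction energies (-108.0 kcal/mol to -35.0 kcal/mol), 39% in the middle third, 51% in the third at the uphill end (-10.0 kcal/mol to +38.3 kcal/mol); this step's class, at -31.9 kcal/mol, belongs to the middle third; for related steps textbooks know this direction, the more downhill the earlier the saddle point, as the Hammond postulate. On a next step of this step's class allow for 2 points to either side of the class's median: eight of ten or more of its steps lie within that; less far the more downhill that next step is.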